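`C=C(O[Si](C)(C)C)/[CH:8]=[CH:3]\[CH:1]=[CH:4]/[CH3:9]>>C=C(O[Si](C)(C)C)[CH2:8]/[CH:3]=[CH:1]\[CH:4]=[CH2:9]`

`C=C(c1ccc(C(F)(F)F)cc1)/[CH:8]=[CH:3]\[CH:1]=[CH:4]/[CH3:9]>>C=C(c1ccc(C(F)(F)F)cc1)[CH2:8]/[CH:3]=[CH:1]\[CH:4]=[CH2:9]`

Each of the two reactions drawn here, read from left to right, is a [1,5]-sigmatropic hydrogen shift.

The two starting materials differ at one spot: the trimethylsiloxy member carries a trimethylsiloxy group where the 4-(trifluoromethyl)phenyl member carries a 4-(trifluoromethyl)phenyl group. Each molecule is an open-chain triene on a seven-carbon backbone. Reading along the chain, a methylene end is double-bonded to the carbon that bears the changed group, and that carbon is joined to C8. C8 is double-bonded to C3, C3 is joined to C1, C1 is double-bonded to C4, and C4 is joined to C9, a methyl carbon that holds H9.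

In both reactions H9-C9 breaks and H9-C8 forms, so H9 passes from the methyl carbon to C8. The double bonds shift along the chain: C3-C8 drops to a single bond, C1-C3 rises to a double bond, C4-C1 drops to a single bond, and C9-C4 rises to a double bond.

The changed group sits next to C8, the atom that takes up H9, on a carbon that makes and breaks no bond itself. In the 4-(trifluoromethyl)phenyl member, the trifluoromethyl group stands further off, on the ring carbon opposite the point of attachment.

In each product, C8 carries two hydrogens and links the carbon bearing the group, with its methylene end intact, to a diene running from C3 to C9, which is now a methylene end.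

Both members' barriers are counted from the reactant at its lowest located minimum; a gap is called only where it is larger than 1.0 kcal/mol; both kinds of energy are asked on one set of geometries, optimised at B3LYP-D3(BJ)/def2-SVP, with the harmonic frequencies from there; the barriers are told at B3LYP-D3(BJ)/def2-SVP, in the gas phase, all of them; 298.15 K and 1 atm, ideal gas, are the conditions of the free energies.

The trimethylsiloxy member's barrier stands at 39.5 kcal/mol and the 4-(trifluoromethyl)phenyl member's at 37.9 kcal/mol in electronic energy: the 4-(trifluoromethyl)phenyl member has the lower one, by 1.6 kcal/mol.

In free energy the calculation gives 37.3 kcal/mol for the trimethylsiloxy member and 36.2 kcal/mol for the 4-(trifluoromethyl)phenyl member: the two lie 1.1 kcal/mol apart, and the 4-(trifluoromethyl)phenyl member has the lower barrier.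

With the change of the kind of energy the trimethylsiloxy member's barrier moves by -2.2 kcal/mol and the 4-(trifluoromethyl)phenyl member's by -1.7 kcal/mol: the gap (the 4-(trifluoromethyl)phenyl member's barrier less the trimethylsiloxy member's) goes from -1.6 kcal/mol to -1.1 kcal/mol and so moves by 0.5 kcal/mol.

Over 146 counted pairs, made of 105 reactions of this class, by size, the median move is 1.7 kcal/mol for a barrier and 0.3 kcal/mol for a gap, and eight gaps of ten move by 0.8 kcal/mol or less; among the 58 pairs with a called gap in electronic energy the order is the same in free energy for 53, the other way round for none and too close to call for 5; this pair is among those counted.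

Should a further pair of this class come up, take the gap in electronic energy as the estimate of the gap in free energy, usually to within 0.8 kcal/mol; a barrier by itself moves by 1.7 kcal/mol in the median, at least twice as far as a gap (0.3 kcal/mol); the 0.8 kcal/mol comes from the spread of the gaps' moves and holds nothing of the error of the harmonic treatment.

With 0.5 kcal/mol, the move of this pair's gap lies within the 0.8 kcal/mol that eight of ten keep; and the order stands: the lower barrier is the 4-(trifluoromethyl)phenyl member's in electronic energy and in free energy.

How often such an estimate holds was counted on some computed cases of the class; for further cases it may hold less often.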